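Student: How high is the barrier for `Clc1ccc([C:2]#[N+:9][S-:3])cc1.CO[C:8]#[C:4]C>>CO[c:8]1[c:2](-c2ccc(Cl)cc2)[n:9][s:3][c:4]1C`, and what does its transition state look like?

Tutor: Let us begin with what the forecaster could see, and what it could not. The forecaster could see the drawn structures, the bonds that change, the level and the medium. It could see no number of the calculation.

The step drawn here, read from left to right, is a 1,3-dipolar cycloaddition of a nitrile sulfide to an alkyne.

Partner A is `[S-:3][N+:9]#[C:2]c1ccc(Cl)cc1`, which bears C2, S3 and N9, and partner B is `C[C:4]#[C:8]OC`, which bears C4 and C8.

Now read the drawing. In partner A, C2 carries the chlorophenyl ring and is triple-bonded to N9, which bears a positive formal charge, while S3 at the end bears a negative one. In partner B, C8 carries the methoxy group, C4 carries the methyl group, and a triple bond joins the two. Two bonds form, C2-C8 and S3-C4. The two bonds drawn as triple on the left, C2-N9 and C8-C4, appear in the product as ring bonds. The product is drawn with a five-membered ring that holds nitrogen, sulfur and three carbons.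

The forecaster reasoned that S3 would be the nucleophilic end of partner A and C2 the electrophilic end. It reasoned that the methoxy group would enrich C4 and leave C8 the poorer carbon. The bonds as drawn would then pair S3 with the richer carbon and C2 with the oxygen-bearing one, so the polarities should be a poor match. The forecaster expected a barrier above that of a well-matched pair, and it reasoned that the dipole's own reactivity and the aryl group on C2 would hold the barrier down. The forecaster reasoned that sulfur would make long bonds to carbon, so S3-C4 should be the longer of the two forming bonds at the transition state. It expected both bonds to be still well extended at that point, and it concluded that a strongly exothermic ring formation should have an early transition state.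

Turning to the calculation, the level is ωB97M-V/def2-TZVP//B3LYP-D3(BJ)/def2-SVP in the gas phase and the energies are given in electronic energy with zero-point energy, unless something else is named; a barrier is counted from the separated molecules. The path has a single stage.

What does each partner pay, and what comes back? Begin with the energy split between the two: the 13.5 kcal/mol of electronic energy to distort partner A, the 11.5 kcal/mol of electronic energy to distort partner B and the electronic interaction energy of -15.7 kcal/mol between them add up to the barrier of 9.3 kcal/mol in electronic energy above the separated molecules at B3LYP-D3(BJ)/def2-SVP in the gas phase. The electronic distortion energy of partner B at B3LYP-D3(BJ)/def2-SVP in the gas phase, 11.5 kcal/mol, is smaller than that of partner A, 13.5 kcal/mol.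

How high, then, is the climb you asked about? The calculation arrives at a barrier of 14.1 kcal/mol in electronic energy with zero-point energy above the separated molecules at ωB97M-V/def2-TZVP//B3LYP-D3(BJ)/def2-SVP in the gas phase. The blind forecast of 14.0 kcal/mol for the barrier in electronic energy with zero-point energy above the separated molecules at ωB97M-V/def2-TZVP//B3LYP-D3(BJ)/def2-SVP in the gas phase came out 0.1 kcal/mol too low, which counts as a hit.

For the step as a whole, the calculation has a reaction energy of -87.8 kcal/mol in electronic energy with zero-point energy between the separate, relaxed molecules of the two sides at ωB97M-V/def2-TZVP//B3LYP-D3(BJ)/def2-SVP in the gas phase.

Where do the two new bonds stand at the saddle point? In the finished ring the optimised structure has a C2-C8 distance of 1.45 Å at the product end of the path, and the saddle point has a C2-C8 distance of 2.30 Å at the transition state. The forecast of 2.30 Å for C2-C8 came out exactly right, which counts as a hit.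

The other new bond shows an S3-C4 distance of 1.73 Å at the product end of the path, and the saddle point shows an S3-C4 distance of 2.79 Å at the transition state. The forecast of 2.45 Å for S3-C4 came out 0.34 Å too short.

How far have the bonds come, and which way has charge moved? The bond orders are of Wiberg's kind, in the IAO basis and the charges are IAO charges, at B3LYP-D3(BJ)/def2-SVP. The forming bonds show a C2-C8 bond order of 0.22 at the transition state and an S3-C4 bond order of 0.21. The two bonds drawn as triple on the left show a C2-N9 bond order of 2.15 and a C8-C4 bond order of 2.45. On the sulfur atom, the calculation pairs S3 with a charge of -0.10 e at the reactant end of the path with S3 with a charge of 0.03 e at the transition state. Between the partners, partner A has given up 0.04 e of charge at the transition state, and partner B has taken up 0.04 e of charge at the transition state. C2-C8 stands at 19% of its change in bond order at the transition state, and S3-C4 stands at 18% of its change in bond order. C2-C8 and S3-C4 are about equally far along at the transition state. On average the two forming bonds stand at 18% of their change in bond order at the transition state. The blind forecast that the transition state would be early holds: this is an early transition state.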